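You asked: what changes, bond by bond, when `CC(=O)O` and `C[CH:11](C)[CH3:1]` are taken along this chain of two computed steps, and how high does the energy stand at each of its points?

Begin with C11-Ha, a bond that breaks in the opening step. To find it, read the labelled drawing `C[CH:11](C)[CH3:1]`. C11 is the central carbon. It carries Ha, two unlabelled methyl groups and the methyl carbon C1, and H1 is one of the three hydrogens on C1. The partner is `O[C:5](=[O:10])[CH3:3]`. Its carbon C5 is double-bonded to O10 and also carries a hydroxyl group and the methyl carbon C3, on which H3 is one of the hydrogens. So one molecule has two hydrogens on neighbouring carbons, and its partner has a double bond whose two atoms can each take up one bond. That much can be read off the drawings; in the calculation, in step 1 Ha-C5 and H1-O10 form and C11-Ha and C1-H1 break.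

What molecules does that give? The product side is `C=C(C)C` and `CC(O)O`. In `C[C:11](C)=[CH2:1]` Ha and H1 are absent, and C11-C1 rises to a double bond between a carbon with two methyl groups and a methylene end. In `O[CH:5]([OH:10])[CH3:3]` C5 carries Ha and O10 carries the former H1, and C5-O10 drops to a single bond. C5 is now a carbon with four single bonds: to two hydroxyl oxygens, to a hydrogen and to the methyl carbon C3. C3 and H3 take no part in this step.

Now the picture at the saddle point. The reacting atoms Ha, C5, O10, H1, C1 and C11 form a ring of six atoms there. How far apart are the atoms of the four changing bonds to hydrogen? The optimised structure has lengths of 1.23 Å for Ha-C5 and 1.28 Å for H1-O10 and 1.52 Å for C11-Ha and 1.33 Å for C1-H1 at the saddle point of step 1. A word on terms: by bond order is meant the Wiberg bond order in the IAO basis, by charge the IAO charge, at B3LYP-D3(BJ)/def2-SVP on the data set's geometries. The two bonds that form show an Ha-C5 bond order of 0.62 at the saddle point of step 1 and an H1-O10 bond order of 0.41. The two that break show a C11-Ha bond order of 0.31 and a C1-H1 bond order of 0.48. The two ring bonds between heavy atoms come with a C11-C1 bond order of 1.33 and a C5-O10 bond order of 1.25.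

How high does this saddle point stand? At B3LYP-D3/TZVP in the gas phase, all energies are electronic energies, without zero-point or thermal corrections; a barrier counts from the side before its step, each molecule optimised on its own. Bond orders and charges are ours, at B3LYP-D3(BJ)/def2-SVP on the RGD1 data set's geometries; the energies, at B3LYP-D3/TZVP, are the set's own; it tied each saddle point to its reaction by a trained classifier and reports no path followed from any of them at a DFT level. The calculation finds a barrier of 52.5 kcal/mol for step 1. Beside it stands a reaction energy of 26.1 kcal/mol for step 1.

A note on the labels comes next. Our convention, and no finding, settles which of several like atoms carries a label into the next step; apart from that an atom keeps its label through the whole chain.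

The reactant side of the second step is `C=C(C)C` with `CC(O)O`. Read `O[CH:5]([OH:10])[CH3:3]` the way you read the alkane at the beginning. C5 carries Ha, its neighbour C3 carries H3, and so two hydrogens stand on neighbouring carbons. The partner `C[C:11](C)=[CH2:1]` has the double bond between C11 and C1. For the bonds, in step 2 Ha-C11 and H3-C1 form and C5-Ha and C3-H3 break.

That gives `C=C(O)O` and `C[CH:11](C)[CH3:1]`. In `O[C:5]([OH:10])=[CH2:3]` C5 keeps its two hydroxyl groups, one of them made of O10 and H1, and C5-C3 rises to a double bond with a methylene end. In `C[CH:11](C)[CH3:1]` C11 carries Ha and C1 carries the former H3, and C11-C1 drops to a single bond. O10 and H1 take no part in this step.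

At this saddle point, too, the reacting atoms form a ring of six atoms: Ha, C11, C1, H3, C3 and C5, with carbon at all four heavy-atom corners. What do the four bonds to hydrogen look like in it? The geometry shows lengths of 1.38 Å for Ha-C11 and 1.33 Å for H3-C1 and 1.32 Å for C5-Ha and 1.45 Å for C3-H3 at the saddle point of step 2. For the bonds that form there are an Ha-C11 bond order of 0.43 and an H3-C1 bond order of 0.53. For those that break there are a C5-Ha bond order of 0.49 and a C3-H3 bond order of 0.42. The two carbon-carbon bonds of the ring have a C5-C3 bond order of 1.29 and a C11-C1 bond order of 1.29. In energy this step has a barrier of 50.7 kcal/mol for step 2 and a reaction energy of 3.6 kcal/mol for step 2. For the reverse reaction there is a reverse barrier of 47.1 kcal/mol for step 2.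

From the first structure to the last, by the labels: H1-O10 and H3-C1 are there at the end and were not at the start; C1-H1 and C3-H3 were there at the start and are not at the end; Ha-C5 forms and breaks again on the way; C11-Ha breaks and forms again on the way.

What does the energy profile look like when both steps are laid on one scale? The data set computed each step by itself, as a separate entry. Laying them end to end is our doing: one entry's product side is the next entry's reactant side, and its energies in the two entries agree within 0.05 kcal/mol. Nothing in the numbers says that a molecule would take this road. The joined scale shows the products of step 1 lying 26.1 kcal/mol above the starting molecules. Two measures stand side by side: the largest barrier is step 1's, 52.5 kcal/mol; the largest rise, 76.8 kcal/mol, runs from the starting molecules to step 2's saddle point: judged by electronic energy, no step of this chain is called the slowest. Spelled out, from the starting molecules to the saddle point of step 2 this chain rises by 76.8 kcal/mol: the largest rise from any of its points to a later saddle point. As for the top, the highest point of this chain is the saddle point of step 2, 76.8 kcal/mol above the starting molecules. Seen from the middle of the chain, from the products of step 1 it is 26.3 kcal/mol back over step 1's saddle point and 50.7 kcal/mol on over step 2's: the way back is the lower one. That top is made up as follows: the saddle point of step 2 lies 76.8 kcal/mol above the starting molecules: the products of step 1 lie 26.1 kcal/mol above the starting molecules, and step 2's barrier of 50.7 kcal/mol comes on top of that. And at the far side, this chain ends 29.7 kcal/mol above the starting molecules.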